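Let us take our time with the drawing before we ask it anything. On the left of the board we write `C[C:2](C)=[S+:4][O-:3]`. C2 carries two methyl groups and a double bond to S4. S4 carries the positive formal charge and is bonded to O3, which carries the negative one. Next to it we write its partner, `C[Si](C)(C)C[C:7]#[CH:8]`. C7 and C8 share a triple bond. C8 is the terminal carbon and bears a hydrogen, while C7 bears a methylene group, and that methylene group is bonded to a trimethylsilyl group.

The whole step on the board is `C[C:2](C)=[S+:4][O-:3].C[Si](C)(C)C[C:7]#[CH:8]>>C[Si](C)(C)C[C:7]1=[CH:8][O:3][S:4][C:2]1(C)C`. The step drawn here, read from left to right, is a 1,3-dipolar cycloaddition of a sulfine (a thiocarbonyl oxide) to an alkyne. C2, S4 and O3 come from the sulfine, C7 and C8 from the alkyne. Reading the two sides against each other, we see that two bonds form, C2-C7 and O3-C8. C2-C7 joins the carbon with the two methyl groups to the carbon with the silylmethyl group, and O3-C8 joins the oxygen to the terminal carbon. C2-S4 drops to a single bond, and C7-C8 is drawn triple on the left and double on the right. The right-hand side, `CC1(C)SOC=C1C[Si](C)(C)C`, holds a ring of five atoms.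

Now we walk along the path from the reactant end, and for that we fix our terms. Energies are given in electronic energy at B3LYP-D3(BJ)/def2-SVP in the gas phase, unless something else is named, and a barrier is counted from the complex of the two partners. By bond order is meant the Wiberg bond order in the IAO basis, by charge the IAO charge.

Where do C2 and C7, and O3 and C8, stand at the point we mark near the start of the stretch? In the calculation, at 3% of the stretch of the path in which the bonds change the electronic energy at B3LYP-D3(BJ)/def2-SVP in the gas phase is 13.2 kcal/mol above the complex of the two partners, with C2-C7 at 2.72 Å (bond order 0.05), O3-C8 at 2.39 Å (0.08).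

How high is the barrier to joining C2 to C7 and O3 to C8? The calculation finds a 23.4 kcal/mol barrier in electronic energy above the complex of the two partners at B3LYP-D3(BJ)/def2-SVP in the gas phase. Beside it we write a 31.3 kcal/mol barrier in electronic energy above the complex of the two partners at ωB97M-V/def2-TZVP//B3LYP-D3(BJ)/def2-SVP in the gas phase.

Where does the transition state lie on the stretch in which C2-C7 and O3-C8 form? The transition state lies at 38% of the stretch of the path in which the bonds change. Judged by how far the bond changes have come, the transition state is early. Along the path the bonds change in one stage.

Where do C2-C7 and O3-C8 stand at the last point we mark on the board? On the computed path, at 100% of the stretch of the path in which the bonds change the electronic energy at B3LYP-D3(BJ)/def2-SVP in the gas phase is 34.3 kcal/mol below the complex of the two partners, with C2-C7 at 1.65 Å (bond order 0.93), O3-C8 at 1.41 Å (1.02). At 100% of that stretch the path is not yet at its end: the energy there lies 12.2 kcal/mol above the minimum at the product end of the path. The calculation gives a -46.5 kcal/mol reaction energy in electronic energy between the minima at the two ends of the path at B3LYP-D3(BJ)/def2-SVP in the gas phase. Oxidised sulfur needs a larger basis than def2-SVP. This step's reaction energy is better taken from ωB97M-V/def2-TZVP, which on the same geometries gives -37.9 kcal/mol.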